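What sits at the reacting atoms as drawn? The step is `COC(=O)C[C:2]1([N+:5](=[O:3])[O-:7])CC[CH2:6]1>>COC(=O)C[C:2]1=[CH:6]CC1.[N:5](=[O:3])[OH:7]`.

As drawn, from left to right, this step is a five-centre loss of nitrous acid from a nitroalkane.

The reactant is built on a four-membered carbon ring. Ring atom C2 carries two groups outside the ring: the nitro group, bound through its nitrogen N5, and a methylene link to a methyl ester group. Its ring neighbour C6 is a methylene carbon, and H6 is one of its two hydrogens. The nitro group has a formal plus charge on N5 and a formal minus charge on O7, the oxygen that receives H6.

What stands on the product side? There are two separate molecules. One is a cyclobutene with the methylene link and the methyl ester group on an alkene carbon. The other is nitrous acid, in which N5 bears O3 as a doubly bonded oxygen and O7 as a hydroxyl oxygen, with no formal charge on any of these atoms.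

Which bonds are new, and which are gone? H6-C6 breaks, and H6 passes from C6 to O7, where the H6-O7 bond forms. C2-N5 breaks as well. C6-C2 rises to a double bond, the one double bond of the new ring.

The geometries come from B3LYP-D3(BJ)/def2-SVP and stay the same at both levels; by reaction energy is meant the difference between the separate, relaxed molecules of the two sides; all energies are electronic energies in the gas phase.

This step's reaction energy reads 32.6 kcal/mol at B3LYP-D3(BJ)/def2-SVP and 26.7 kcal/mol at ωB97M-V/def2-TZVP; that is a shift of -5.9 kcal/mol.

Over 94 counted steps of this class, shifts run from -6.1 kcal/mol to -4.4 kcal/mol in eight cases of ten, with a median of -5.3 kcal/mol; this step, one of those counted, lies inside that span.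

As to a further step of the class, the class's rule gives that step's reaction energy at ωB97M-V/def2-TZVP as the one at B3LYP-D3(BJ)/def2-SVP less 5.3 kcal/mol, allowing 0.9 kcal/mol (how far that span reaches from its median); it is the shift's spread that the margin measures: how near either level comes to the true value is another matter.

Applied to this step, the rule turns 32.6 kcal/mol into 27.3 kcal/mol (less 5.3 kcal/mol); the value computed at ωB97M-V/def2-TZVP is 26.7 kcal/mol; the two values lie 0.6 kcal/mol apart, inside the margin; taken over unchanged, the value at B3LYP-D3(BJ)/def2-SVP would lie 5.9 kcal/mol from the one at ωB97M-V/def2-TZVP.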